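All right, here is what we have on the board: `CC[C@@:6]1(c2ncco2)[CH2:3][C:2](=O)[O:8]1>>CC[C:6](c1ncco1)=[O:8].O=[C:2]=[CH2:3]`. We look at the left side. C6 carries an ethyl group and an oxazole ring, attached through the ring carbon that stands between the nitrogen and the oxygen. Next to C6 sits C3, a plain methylene. C3 is bonded to C2, the carbonyl carbon of the lactone, and O8 links C2 back to C6, so these four atoms make a four-membered ring.

Now we read across the arrow. Two bonds break, C3-C6 and O8-C2. C3-C2 rises to a double bond, and C6-O8 rises to a double bond. On the right, C6 and O8 stand in the carbonyl compound `CCC(=O)c1ncco1`, while C2 and C3 stand in the ketene `C=C=O`. The step drawn here, read from left to right, is a [2+2] cycloreversion of a beta-lactone to a ketene and a carbonyl compound.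

The saddle point and the minima on both sides were optimised at B3LYP-D3(BJ)/def2-SVP in gas phase, and every other level on our list is a single point on those geometries. So we have three questions for this one saddle point. What does going to each other level do to the barrier? How high is the barrier at each level? And what is the reaction energy at each? The level is B3LYP-D3(BJ)/def2-SVP in the gas phase and the energies are given in electronic energy, unless something else is named; a barrier is counted from the reactant at its lowest located minimum.

We begin with B3LYP/6-31G(d). In electronic energy in the gas phase, the change from B3LYP-D3(BJ)/def2-SVP to B3LYP/6-31G(d)//B3LYP-D3(BJ)/def2-SVP raises the barrier, counted from the reactant at its lowest located minimum, by 1.1 kcal/mol. Next on the board comes B3LYP-D3(BJ)/def2-TZVP, which keeps the functional of the geometry and takes another basis set. In electronic energy in the gas phase, the change from B3LYP-D3(BJ)/def2-SVP to B3LYP-D3(BJ)/def2-TZVP//B3LYP-D3(BJ)/def2-SVP lowers the barrier, counted from the reactant at its lowest located minimum, by 1.8 kcal/mol. We turn to PBE0-D3(BJ)/def2-TZVP. In electronic energy in the gas phase, the change from B3LYP-D3(BJ)/def2-SVP to PBE0-D3(BJ)/def2-TZVP//B3LYP-D3(BJ)/def2-SVP raises the barrier, counted from the reactant at its lowest located minimum, by 4.3 kcal/mol. Then we write up M06-2X/def2-TZVP. In electronic energy in the gas phase, the change from B3LYP-D3(BJ)/def2-SVP to M06-2X/def2-TZVP//B3LYP-D3(BJ)/def2-SVP raises the barrier, counted from the reactant at its lowest located minimum, by 7.0 kcal/mol.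

Now the barriers themselves, in the same order. Breaking open the ring of the lactone takes a barrier of 49.2 kcal/mol in electronic energy above the reactant at its lowest located minimum at B3LYP-D3(BJ)/def2-SVP in the gas phase. The next entry for this saddle point is a barrier of 50.3 kcal/mol in electronic energy above the reactant at its lowest located minimum at B3LYP/6-31G(d)//B3LYP-D3(BJ)/def2-SVP in the gas phase. Beneath it we put a barrier of 47.4 kcal/mol in electronic energy above the reactant at its lowest located minimum at B3LYP-D3(BJ)/def2-TZVP//B3LYP-D3(BJ)/def2-SVP in the gas phase. Then comes a barrier of 53.5 kcal/mol in electronic energy above the reactant at its lowest located minimum at PBE0-D3(BJ)/def2-TZVP//B3LYP-D3(BJ)/def2-SVP in the gas phase. The column closes with a barrier of 56.2 kcal/mol in electronic energy above the reactant at its lowest located minimum at M06-2X/def2-TZVP//B3LYP-D3(BJ)/def2-SVP in the gas phase.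

That leaves the two sides of the arrow, the lactone on the left and the ketene with the carbonyl compound on the right. The calculation starts us off with a 27.3 kcal/mol reaction energy in electronic energy between the separate, relaxed molecules of the two sides at B3LYP-D3(BJ)/def2-SVP in the gas phase. For the same two sides we then have a 22.9 kcal/mol reaction energy in electronic energy between the separate, relaxed molecules of the two sides at B3LYP/6-31G(d)//B3LYP-D3(BJ)/def2-SVP in the gas phase. The next entry is a 21.4 kcal/mol reaction energy in electronic energy between the separate, relaxed molecules of the two sides at B3LYP-D3(BJ)/def2-TZVP//B3LYP-D3(BJ)/def2-SVP in the gas phase. After it stands a 30.8 kcal/mol reaction energy in electronic energy between the separate, relaxed molecules of the two sides at PBE0-D3(BJ)/def2-TZVP//B3LYP-D3(BJ)/def2-SVP in the gas phase. The list ends with a 26.9 kcal/mol reaction energy in electronic energy between the separate, relaxed molecules of the two sides at M06-2X/def2-TZVP//B3LYP-D3(BJ)/def2-SVP in the gas phase.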